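`C[N-:1][N+:6]#[C:8]C1CCC1.FC(F)(F)[N:5]=[CH2:7]`

What does exchanging the trifluoromethyl group on N5 for a cyanomethyl group do to the barrier and the transition state of this ring closure?

Both reactions share one partner, `C[N-:1][N+:6]#[C:8]C1CCC1`, with a methyl group on N1, N6 in the middle, and a four-membered carbon ring on C8. Both also share one bond plan: two bonds form, C8-N5 and N1-C7, and N1, N6, C8, N5 and C7 end up in a ring of five atoms. The partner that differs carries a double bond from N5 to a methylene end, C7: it is `FC(F)(F)[N:5]=[CH2:7]` in the trifluoromethyl member and `N#CC[N:5]=[CH2:7]` in the cyanomethyl member. Drawn in full, the trifluoromethyl reaction is `C[N-:1][N+:6]#[C:8]C1CCC1.FC(F)(F)[N:5]=[CH2:7]>>C[N:1]1[N:6]=[C:8](C2CCC2)[N:5](C(F)(F)F)[CH2:7]1`. The exchanged group stands directly on N5, an atom that takes on a new bond. In one member three fluorines stand on the carbon attached to N5; in the other that carbon is a methylene group bearing the cyano group.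

Three things are open. How high is each barrier? How do the two new bonds compare between the members at the transition state? Where does each step end?

Energies are given in electronic energy at ωB97M-V/def2-TZVP//B3LYP-D3(BJ)/def2-SVP in the gas phase and a barrier is counted from the separated molecules, unless something else is named. In the calculation, going from the trifluoromethyl member to the cyanomethyl member raises the barrier in electronic energy above the separated molecules at ωB97M-V/def2-TZVP//B3LYP-D3(BJ)/def2-SVP in the gas phase by 7.7 kcal/mol, from -3.9 kcal/mol to 3.8 kcal/mol.

Now the saddle points, one new bond at a time. The exchanged group stands on N5. The next bond to ask about is C8-N5. How long is it in each member? C8-N5 at the transition state of the cyanomethyl member, 2.34 Å, is shorter than that bond at the transition state of the trifluoromethyl member, 2.49 Å. By bond order is meant the Wiberg bond order in the IAO basis, at B3LYP-D3(BJ)/def2-SVP. How far has this bond come? The share of its change in bond order that C8-N5 has made at the transition state of the cyanomethyl member, 19%, is larger than that at the transition state of the trifluoromethyl member, 12%.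

The other new bond, N1-C7, closes at C7, the neighbour of N5. How long is it? N1-C7 at the transition state of the trifluoromethyl member, 2.11 Å, is shorter than that bond at the transition state of the cyanomethyl member, 2.20 Å. How far has it come? The share of its change in bond order that N1-C7 has made at the transition state of the trifluoromethyl member, 29%, and that at the transition state of the cyanomethyl member, 28%, are about the same.

What do the two distances look like within one member? C8-N5 at the transition state of the trifluoromethyl member, 2.49 Å, is longer than N1-C7, 2.11 Å, and C8-N5 at the transition state of the cyanomethyl member, 2.34 Å, is longer than N1-C7, 2.20 Å. As for the place of the saddle point on the path, the transition state is early in both members.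

Where does each step end? N5-C7 drops to a single bond, N6-C8 drops from a triple to a double bond, and the products are `CN1CN(C(F)(F)F)C(C2CCC2)=N1` and `CN1CN(CC#N)C(C2CCC2)=N1`. For the whole step, the reaction energy in electronic energy between the separate, relaxed molecules of the two sides at ωB97M-V/def2-TZVP//B3LYP-D3(BJ)/def2-SVP in the gas phase for the trifluoromethyl member, -69.3 kcal/mol, is lower than that for the cyanomethyl member, -67.9 kcal/mol.

The calculation also holds a second pair of barriers: the barrier in electronic energy above the separated molecules at B3LYP-D3(BJ)/def2-SVP in the gas phase for the cyanomethyl member, -0.2 kcal/mol, is higher than that for the trifluoromethyl member, -7.1 kcal/mol.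

Does the C8-N5 distance at the transition state go along with the barrier in this pair? In this pair the lower barrier in electronic energy above the separated molecules at ωB97M-V/def2-TZVP//B3LYP-D3(BJ)/def2-SVP in the gas phase goes with the longer C8-N5 distance at the transition state.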